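The groups at the reacting atoms can be read directly from the drawn reaction, `[CH2:5]=[O+:1][O-:4].N#Cc1cccc([CH:2]=[CH2:3])c1>>N#Cc1cccc([C@@H:2]2[CH2:5][O:1][O:4][CH2:3]2)c1`. The step drawn here, read from left to right, is a 1,3-dipolar cycloaddition of a carbonyl oxide to an alkene. The carbonyl oxide `[CH2:5]=[O+:1][O-:4]` is a chain of three heavy atoms: C5 is a methylene end doubly bonded to O1, O1 bears a formal positive charge, and O4 is the terminal oxygen with a formal negative charge. The alkene `[CH2:3]=[CH:2]c1cccc(C#N)c1` is a vinyl group on a benzene ring. C2 carries that ring and one hydrogen, C3 is a methylene end, and a cyano group stands on the ring meta to the vinyl group. The product `N#Cc1cccc([CH:2]2[CH2:5][O:1][O:4][CH2:3]2)c1` is one molecule containing a five-membered ring of three carbon atoms and two adjacent oxygen atoms. The ends of the three-atom chain, C5 and O4, are the atoms that receive new bonds. C5-C2 forms at the ring-bearing alkene carbon, and O4-C3 forms at the methylene end. C5-O1 drops to a single bond. C2-C3 also drops to a single bond. The formal charges on O1 and O4 are absent on the product side. C5, O1 and O4 enter the new ring from the carbonyl oxide, and C2 and C3 enter it from the alkene. In the labelled product `N#Cc1cccc([C@@H:2]2[CH2:5][O:1][O:4][CH2:3]2)c1`, C2 is drawn with a stereo mark but is not a stereocentre, since its branches in the new ring differ only in their labels. In this class two molecules become one; each reaction energy is the difference between the separate, relaxed molecules of the two sides: what the product side has, less what the reactant side has; a single level serves throughout, B3LYP-D3(BJ)/def2-SVP in the gas phase, for geometries and harmonic frequencies too. A correction of +5.4 kcal/mol leads from this step's reaction energy of -64.7 kcal/mol in electronic energy to -59.3 kcal/mol with zero-point energy. Every vibration keeps some energy even at absolute zero, its zero-point energy; one molecule made from two has more vibrations than the two had together. Taking every class together, over 22,029 computed steps in which two molecules become one, none larger than 28 non-hydrogen atoms, the corrections centre on a median of +4.5 kcal/mol, with four in five between +3.4 kcal/mol and +5.6 kcal/mol; without a class to go by, the estimate is the electronic reaction energy plus 4.5 kcal/mol, give or take 1.1 kcal/mol. That count is mostly of cycloadditions, though, and a whole class of any kind can lie outside its margin. Among 241 counted steps of this class the median correction is +5.1 kcal/mol; +4.5 kcal/mol to +5.5 kcal/mol holds four in five; the step told here stands inside that range. On a further step of the class the estimate of the reaction energy with zero-point energy is its electronic reaction energy plus 5.1 kcal/mol, give or take 0.6 kcal/mol, as far as that range reaches from the median; a margin here is on the correction alone, not on the reaction energy's own accuracy. For this step the count of molecules alone leads to -60.2 kcal/mol, the calculation to -59.3 kcal/mol: a gap of 0.9 kcal/mol, inside the count's margin of 1.1 kcal/mol. By the class's median, -64.7 kcal/mol plus 5.1 kcal/mol, the estimate for this step is -59.6 kcal/mol: a gap of 0.3 kcal/mol to the computed -59.3 kcal/mol, inside the class's margin of 0.6 kcal/mol; the nearer estimate is the class's.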